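The bonds to make and break in `c1n[cH:2][n:6][n:3][cH:4]1.COC(=O)[C:9]#[C:5]C(F)(F)F>>COC(=O)[c:9]1[cH:2]nc[cH:4][c:5]1C(F)(F)F.[N:3]#[N:6]` are these: C4-C5 and C2-C9 form, C4-N3 and N6-C2 break. As drawn, from left to right, this step is a Diels-Alder reaction of a triazine or pyridazine with an alkyne in which dinitrogen leaves in the same kinetic step. From the saddle point the path followed at this level leads down to the aromatic ring and dinitrogen and passes the bicyclic adduct's geometry without stopping at a minimum. The left side holds two molecules. The triazine `c1[cH:4][n:3][n:6][cH:2]n1` is a six-membered ring of three nitrogen and three carbon atoms. Its reacting carbons are C2 and C4, each carrying one hydrogen, and they stand on either side of the nitrogen pair: C2 is bonded to N6, and C4 is bonded to N3. The alkyne `COC(=O)[C:9]#[C:5]C(F)(F)F` has no hydrogen on its triple bond: C9 carries the methyl ester group and C5 carries the trifluoromethyl group. The right side also holds two molecules. The main product `COC(=O)[c:9]1[cH:2]nc[cH:4][c:5]1C(F)(F)F` is a pyridine, a six-membered ring with one nitrogen atom. That nitrogen is the triazine ring nitrogen that carries no label. The new bond C4-C5 joins C4 to the carbon bearing the trifluoromethyl group, and the new bond C2-C9 joins C2 to the carbon bearing the ester group. The triple bond between C5 and C9 of the alkyne is now a ring bond of the pyridine, with the two groups on neighbouring ring carbons. N3 and N6 are gone from the ring and make up the second product, `N#N`, with a triple bond between them. Every atom of the left side is found in one of these two products, and no atom carries a formal charge on either side. Both reaction energies are taken between the separate, relaxed molecules of the two sides, the reactant side's energy being taken off the product side's; the level is B3LYP-D3(BJ)/def2-SVP in the gas phase, for geometries and harmonic frequencies too; throughout this class two molecules become two others; free energies are for ideal gases at 298.15 K, each species at 1 atm. This step's reaction energy is -106.4 kcal/mol in electronic energy and -100.4 kcal/mol in free energy: a correction of +6.0 kcal/mol. This correction is made of +0.7 kcal/mol in zero-point energy and thermal enthalpy and +5.3 kcal/mol in the entropy term. Class aside, over 2,071 computed steps in which two molecules become two others, none larger than 23 non-hydrogen atoms, the median correction is +1.9 kcal/mol, four in five from +0.1 kcal/mol to +3.7 kcal/mol; for a similar step of a class not counted here: add 1.9 kcal/mol to its electronic reaction energy; margin 1.8 kcal/mol. A step run backwards has the opposite correction, though, so that estimate holds only for steps like those counted. In this one class 156 steps are counted: median correction +3.9 kcal/mol, four fifths of them between +2.1 kcal/mol and +4.9 kcal/mol; this step lies over that range. The class's rule gives a further step's reaction energy in free energy as its electronic reaction energy plus 3.9 kcal/mol, give or take 1.8 kcal/mol, as far as that range reaches from the median; a margin here is on the correction alone, not on the reaction energy's own accuracy. On this step, by the count of molecules alone, -106.4 kcal/mol plus 1.9 kcal/mol gives -104.5 kcal/mol, 4.1 kcal/mol from the computed -100.4 kcal/mol: outside the count's margin of 1.8 kcal/mol. Worked with the class's median, -106.4 kcal/mol plus 3.9 kcal/mol comes to -102.5 kcal/mol, 2.1 kcal/mol from the computed -100.4 kcal/mol, outside the class's margin of 1.8 kcal/mol; the nearer estimate is the class's.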